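`Cl[C@H:7]1[CH2:4][C@H:11]2[CH:5]=[CH:8][C@@H:3]1[CH:2]=[CH:10]2>>Cl[CH:7]=[CH2:4].[cH:11]1[cH:5][cH:8][cH:3][cH:2][cH:10]1`

`O=C(C(F)(F)F)[C@@H:7]1[CH2:4][C@@H:11]2[CH:5]=[CH:8][C@H:3]1[CH:2]=[CH:10]2>>O=C(C(F)(F)F)[CH:7]=[CH2:4].[cH:11]1[cH:5][cH:8][cH:3][cH:2][cH:10]1`

Read from left to right, both reactions drawn here are of one class: each is a retro-Diels-Alder loss of an alkene from a bicyclooctadiene to an arene.

The chloro member and the trifluoroacetyl member share one carbon skeleton and one set of reacting atoms. Each molecule has two bridgehead carbons, C3 and C11, linked by three bridges of two carbons each. The bridge C7-C4 is saturated, and C5-C8 and C2-C10 are the two alkene bridges. C4 is a methylene carbon bonded to C7 and to the bridgehead C11. In both reactions C11-C4 and C3-C7 break, and no bond forms between atoms that were unbonded in the reactant. The saturated bridge departs as an alkene, and C7-C4 rises to a double bond. The two bridgeheads and the two alkene bridges remain as the ring of benzene, the product common to both reactions.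

The one group that differs stands on C7, a reacting atom: the bond C3-C7 is lost there. The chloro member carries a chlorine atom on C7. The trifluoroacetyl member carries a carbonyl carbon on C7, and that carbon also bears a trifluoromethyl group. The group stays on C7 in the alkene product, which is chloroethene from the chloro member and trifluoromethyl vinyl ketone from the trifluoroacetyl member.

Which barrier is the lower is said only for gaps over 1.0 kcal/mol; the geometries come from B3LYP-D3(BJ)/def2-SVP for both levels; for either member a barrier is the height above the reactant at its lowest located minimum; the barriers are told in electronic energy, in the gas phase.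

The chloro member's barrier stands at 34.5 kcal/mol and the trifluoroacetyl member's at 23.4 kcal/mol at M06-2X/def2-TZVP; between the two lies a gap of 11.1 kcal/mol, the trifluoroacetyl member being the lower.

At ωB97M-V/def2-TZVP the calculation gives 37.6 kcal/mol for the chloro member and 26.8 kcal/mol for the trifluoroacetyl member, a gap of 10.8 kcal/mol with the trifluoroacetyl member as the lower.

The chloro member's barrier moves by +3.1 kcal/mol from M06-2X/def2-TZVP to ωB97M-V/def2-TZVP, the trifluoroacetyl member's by +3.4 kcal/mol: the gap (the trifluoroacetyl member's barrier less the chloro member's) goes from -11.1 kcal/mol to -10.8 kcal/mol and so moves by 0.3 kcal/mol.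

With 86 pairs of 83 reactions of this class counted, by size, the median move is 3.2 kcal/mol for a barrier and 0.1 kcal/mol for a gap, and eight gaps of ten move by 0.3 kcal/mol or less; counted over the 38 pairs whose gap is called at M06-2X/def2-TZVP: the same order at ωB97M-V/def2-TZVP in 35, the other order in none, too close to call in 3; this pair is among those counted.

With a further pair of the class in view, the gap at M06-2X/def2-TZVP carries over to ωB97M-V/def2-TZVP as it is, within 0.3 kcal/mol in eight cases of ten; a barrier by itself moves by 3.2 kcal/mol in the median, at least twice as far as a gap (0.1 kcal/mol); these numbers leave aside how near either level comes to the truth.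

With 0.3 kcal/mol, the move of this pair's gap lies within the 0.3 kcal/mol that eight of ten keep; the pair's order holds: the trifluoroacetyl member has the lower barrier at M06-2X/def2-TZVP and at ωB97M-V/def2-TZVP.

How often such an estimate holds was counted on some computed cases of the class; for further cases it may hold less often.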